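A student asks: for the reaction `CC/[N:1]=[CH:8]/[CH:6]=[CH:4]\[O:5][Si:9](C)(C)C>>CC[N:1](/[CH:8]=[CH:6]\[CH:4]=[O:5])[Si:9](C)(C)C`, how high is the barrier, and how much does that number depend on the level of theory?

Let us begin with the bonds. N1-Si9 has to form and O5-Si9 has to break. Now read along the chain. In the reactant, N1 carries the ethyl group and a double bond to C8, while O5 carries the silyl group at the far end. Between them stand C8, C6 and C4, which makes a chain of five atoms from N1 to O5. The bonds inside that chain change as well: C8-C6 rises to a double bond and C4-O5 rises to a double bond. N1-C8 drops to a single bond and C6-C4 drops to a single bond. In the product, N1 holds the ethyl group and the silicon, and O5 is bonded to C4 alone.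

The step drawn here, read from left to right, is a 1,5-shift of a silyl group from oxygen to nitrogen.

The saddle point and the minima on both sides of it were optimised at B3LYP-D3(BJ)/def2-SVP. Every other level here is a single-point energy on those same structures. So three questions are open. How high is the saddle point at the level of its own geometry? What do the other levels give for it? And how far does each of them stand from the first number?

Some bookkeeping comes next: what follows is electronic energy at B3LYP-D3(BJ)/def2-SVP in the gas phase wherever nothing else is named, with each barrier counted from the reactant at its lowest located minimum. At the level of the geometry, the step costs a 9.4 kcal/mol barrier in electronic energy above the reactant at its lowest located minimum at B3LYP-D3(BJ)/def2-SVP in the gas phase.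

Now take the other levels, one functional after another and then the other basis set. The second functional gives the step a 7.6 kcal/mol barrier in electronic energy above the reactant at its lowest located minimum at PBE0-D3(BJ)/def2-SVP//B3LYP-D3(BJ)/def2-SVP in the gas phase. The third functional, on the same basis set, gives it a 9.7 kcal/mol barrier in electronic energy above the reactant at its lowest located minimum at ωB97X-D/def2-SVP//B3LYP-D3(BJ)/def2-SVP in the gas phase. With that functional on the other basis set, the step requires a 13.9 kcal/mol barrier in electronic energy above the reactant at its lowest located minimum at ωB97X-D/def2-TZVP//B3LYP-D3(BJ)/def2-SVP in the gas phase.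

What about the two ends of the step, the reactant and the product? The level of the geometry assigns a 0.3 kcal/mol reaction energy in electronic energy between the separate, relaxed molecules of the two sides at B3LYP-D3(BJ)/def2-SVP in the gas phase. The second functional yields a -0.3 kcal/mol reaction energy in electronic energy between the separate, relaxed molecules of the two sides at PBE0-D3(BJ)/def2-SVP//B3LYP-D3(BJ)/def2-SVP in the gas phase. The third functional yields a 0.2 kcal/mol reaction energy in electronic energy between the separate, relaxed molecules of the two sides at ωB97X-D/def2-SVP//B3LYP-D3(BJ)/def2-SVP in the gas phase. On the other basis set, the calculation arrives at a 4.4 kcal/mol reaction energy in electronic energy between the separate, relaxed molecules of the two sides at ωB97X-D/def2-TZVP//B3LYP-D3(BJ)/def2-SVP in the gas phase.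

That leaves your question of how much the barrier depends on the level, taken in the same order. For the second functional, in electronic energy in the gas phase, the change from B3LYP-D3(BJ)/def2-SVP to PBE0-D3(BJ)/def2-SVP//B3LYP-D3(BJ)/def2-SVP lowers the barrier, counted from the reactant at its lowest located minimum, by 1.8 kcal/mol. For the third functional, in electronic energy in the gas phase, the change from B3LYP-D3(BJ)/def2-SVP to ωB97X-D/def2-SVP//B3LYP-D3(BJ)/def2-SVP moves the barrier, counted from the reactant at its lowest located minimum, by 0.3 kcal/mol, which counts as about the same. And for the other basis set, in electronic energy in the gas phase, the change from B3LYP-D3(BJ)/def2-SVP to ωB97X-D/def2-TZVP//B3LYP-D3(BJ)/def2-SVP raises the barrier, counted from the reactant at its lowest located minimum, by 4.5 kcal/mol.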